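Exam question: for the step `C[N-:5][N+:4]#[C:9]C(F)(F)F.COC(=O)C[C:1]#[C:8]C>>COC(=O)C[c:1]1[n:5](C)[n:4][c:9](C(F)(F)F)[c:8]1C`, trace the path from the reactant end onward and state where the transition state lies and how high it stands.

The ring of atoms in which the bonds change has five members: C1, C8, C9, N4 and N5. Three of them come from `C[N-:5][N+:4]#[C:9]C(F)(F)F`: N5 carries a methyl group and a formal negative charge, N4 carries a formal positive charge, and C9 carries the trifluoromethyl group and is joined to N4 by a triple bond as drawn. The other two come from `COC(=O)C[C:1]#[C:8]C`: C1 and C8 are joined by a triple bond, C1 carries the methylene group of the ester side chain, and C8 carries a methyl group. Two bonds form, C9-C8 and N5-C1. The drawing pairs C9 with C8 and N5 with C1, so in `COC(=O)C[c:1]1[n:5](C)[n:4][c:9](C(F)(F)F)[c:8]1C` the carbon with the methyl group stands next to the carbon with the trifluoromethyl group, and the carbon with the ester side chain stands next to the methylated nitrogen. N4 and N5 remain neighbours in the product, as do C1 and C8, and C9 and N4, so all five atoms lie in one ring there.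

The step drawn here, read from left to right, is a 1,3-dipolar cycloaddition of a nitrile imine to an alkyne.

The path comes next, and with it two conventions. For what comes now, barriers are counted from the complex of the two partners; unless something else is named they are given in electronic energy, in the gas phase, at B3LYP-D3(BJ)/def2-SVP. In addition, by bond order is meant the Wiberg bond order in the IAO basis, by charge the IAO charge.

The pairs to watch are C9 with C8 and N5 with C1, the two pairs that share no bond in the reactants. In the calculation, the point at 2% of the stretch of the path in which the bonds change has an electronic energy at B3LYP-D3(BJ)/def2-SVP in the gas phase of 10.1 kcal/mol above the complex of the two partners, with 2.55 Å for C9-C8 (bond order 0.08), 2.68 Å for N5-C1 (0.06).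

Where does the transition state lie on this stretch? The transition state comes at 20% of the stretch of the path in which the bonds change.

How high does the transition state stand? The calculation gives a barrier of 12.7 kcal/mol above the complex of the two partners, in electronic energy at B3LYP-D3(BJ)/def2-SVP in the gas phase. Beside it stands a barrier of 14.5 kcal/mol above the complex of the two partners, in electronic energy at ωB97M-V/def2-TZVP//B3LYP-D3(BJ)/def2-SVP in the gas phase.

Is that transition state early or late? Early or late is judged here by the bond orders: on average the two forming bonds have come 16% of their way at the transition state (early under 40%, late over 60%), which makes it early; the place on the way, in per cent of the stretch, is a second measure.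

The path has a single stage.

The next point of the path is read at the same two bonds, C9-C8 and N5-C1. Next, the point at 76% of the stretch of the path in which the bonds change has an electronic energy at B3LYP-D3(BJ)/def2-SVP in the gas phase of 48.1 kcal/mol below the complex of the two partners, with 1.54 Å for C9-C8 (bond order 1.08), 1.81 Å for N5-C1 (0.88).

The point at 76% of that stretch is not the path's end: its energy stands 58.0 kcal/mol above the minimum at the product end of the path. The calculation finds a reaction energy of -106.1 kcal/mol between the minima at the two ends of the path, in electronic energy at B3LYP-D3(BJ)/def2-SVP in the gas phase.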